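I start with the bonds in `c1ccc([C:8]([CH:5]=[CH2:4])=[CH2:2])cc1.CC(=O)[C:3]#[CH:9]>>CC(=O)[C:3]1=[CH:9][CH2:4][CH:5]=[C:8](c2ccccc2)[CH2:2]1`. C4-C9 has to form. C2-C3 has to form. No bond breaks outright as drawn; the rest is a change of bond orders. C5-C8 rises to a double bond. C4-C5 drops to a single bond. C8-C2 drops to a single bond. C9-C3 goes from a triple bond to a double bond. I check the atoms once more. C2 and C4 are the two methylene ends of the diene, and C8 carries the phenyl ring. C3 carries the acetyl group, and C9 carries a hydrogen. Counting round C3, C9, C4, C5, C8 and C2, I get a six-membered ring in the product.

As drawn, from left to right, this step is a Diels-Alder reaction with an alkyne as the dienophile. Turning an acyl group about its bond to the alkyne carbon can give more than one saddle point, and only one of them is given here, so its barrier is not shown to be the lowest; in a check of twelve reactions of ester and ketone alkynes (b3lyp-d3bj with def2-svp, three starts each, one group turned) two or three were found, the next about as high as the lowest on ten.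

Back to the structures. At the saddle point the reacting atoms form a ring of six atoms. That saddle point and the minima on both sides were optimised at B3LYP-D3(BJ)/def2-SVP in gas phase. Every other level I take up is a single point on those structures. Three things are open. How high does the saddle point stand above the separated molecules? How far does that number differ from level to level? And what happens to the reaction energy?

Unless something else is named, an energy here is an electronic energy at B3LYP-D3(BJ)/def2-SVP in the gas phase and a barrier is counted from the separated molecules. I begin with the geometry's own level. The calculation gives a barrier that comes to 9.4 kcal/mol in electronic energy above the separated molecules at B3LYP-D3(BJ)/def2-SVP in the gas phase. For the whole step I write down a -73.8 kcal/mol reaction energy in electronic energy between the separate, relaxed molecules of the two sides at B3LYP-D3(BJ)/def2-SVP in the gas phase. Those two are my reference.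

I take PBE0-D3(BJ)/def2-SVP next. Here I get a barrier that comes to 7.9 kcal/mol in electronic energy above the separated molecules at PBE0-D3(BJ)/def2-SVP//B3LYP-D3(BJ)/def2-SVP in the gas phase. Set against my reference, going from B3LYP-D3(BJ)/def2-SVP to PBE0-D3(BJ)/def2-SVP//B3LYP-D3(BJ)/def2-SVP, in electronic energy in the gas phase, lowers the barrier, counted from the separated molecules, by 1.5 kcal/mol. The step as a whole comes out with a -84.1 kcal/mol reaction energy in electronic energy between the separate, relaxed molecules of the two sides at PBE0-D3(BJ)/def2-SVP//B3LYP-D3(BJ)/def2-SVP in the gas phase.

Now I move on to M06-2X/6-31G(d). This single point yields a barrier that comes to 13.3 kcal/mol in electronic energy above the separated molecules at M06-2X/6-31G(d)//B3LYP-D3(BJ)/def2-SVP in the gas phase. Against the reference, going from B3LYP-D3(BJ)/def2-SVP to M06-2X/6-31G(d)//B3LYP-D3(BJ)/def2-SVP, in electronic energy in the gas phase, raises the barrier, counted from the separated molecules, by 3.9 kcal/mol. For the two sides I note a -75.1 kcal/mol reaction energy in electronic energy between the separate, relaxed molecules of the two sides at M06-2X/6-31G(d)//B3LYP-D3(BJ)/def2-SVP in the gas phase.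

One level remains, ωB97M-V/def2-TZVP. I read off a barrier that comes to 16.5 kcal/mol in electronic energy above the separated molecules at ωB97M-V/def2-TZVP//B3LYP-D3(BJ)/def2-SVP in the gas phase. Against the reference once more, going from B3LYP-D3(BJ)/def2-SVP to ωB97M-V/def2-TZVP//B3LYP-D3(BJ)/def2-SVP, in electronic energy in the gas phase, raises the barrier, counted from the separated molecules, by 7.1 kcal/mol. The two sides stand apart by a -70.0 kcal/mol reaction energy in electronic energy between the separate, relaxed molecules of the two sides at ωB97M-V/def2-TZVP//B3LYP-D3(BJ)/def2-SVP in the gas phase.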